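Which bonds have to be made and broken in `C[C:1]#[N+:3][N-:6][C:4](c1ccc(Br)cc1)=[O:8]>>C[c:1]1[n:3][n:6][c:4](-c2ccc(Br)cc2)[o:8]1`?

The step drawn here, read from left to right, is a ring closure of an N-acyl nitrile imine to a 1,3,4-oxadiazole.

One bond is made: C1-O8 forms. No bond breaks outright, and three bonds change their order. C1-N3, a triple bond in the reactant, drops to a double bond. C4-O8, a double bond in the reactant, drops to a single bond. N6-C4, a single bond in the reactant, gains double-bond character.

What is the molecule on the left? The structure `C[C:1]#[N+:3][N-:6][C:4](=[O:8])c1ccc(Br)cc1` is an open chain that runs C1, N3, N6, C4, O8. C1 bears a methyl group and is joined to N3 by the triple bond. N3 carries a formal positive charge. N6 carries a formal negative charge, is bonded to N3 and C4, and bears no hydrogen. C4 is a carbonyl carbon: it holds O8 by a double bond and also bears a para-bromophenyl group, with the bromine para to the ring carbon bonded to C4.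

Which atoms have to meet? They are the two ends of the chain, C1 and O8. Beyond its chain neighbour, C1 bears the methyl group, and O8 bears nothing. The bromophenyl ring has no bond among those that change. Both sides of the reaction hold the same atoms, and nothing is lost or taken up.

What is new on the right? The structure `C[c:1]1[n:3][n:6][c:4](-c2ccc(Br)cc2)[o:8]1` has a five-membered ring, closed by C1-O8. O8 now bears C1 and C4, C1 and C4 still bear the methyl and bromophenyl groups, and neither nitrogen carries a formal charge.

Counted from the reactant at its lowest located minimum; in this class one molecule passes through the saddle point; all at B3LYP-D3(BJ)/def2-SVP, geometries and harmonic frequencies too, as an ideal gas at 298.15 K and 1 atm. From electronic to Gibbs free energy a barrier adds three changes: zero-point energy, thermal enthalpy, and entropy times minus the temperature. The barrier goes from 7.1 kcal/mol in electronic energy to 7.7 kcal/mol in free energy: by +0.6 kcal/mol. One molecule keeps its translation and nearly all its rotation: the entropy term alone comes to +1.7 kcal/mol. Four in five of 97 counted reactions of the class show a correction from +0.4 kcal/mol to +1.4 kcal/mol, median +0.8 kcal/mol; here it lies inside that range. Among these reactions a correction of +0.8 kcal/mol brought the electronic barrier to the one in free energy, within a margin of 0.6 kcal/mol, in at least four cases in five. For this reaction the sum is 7.9 kcal/mol, the computed barrier 7.7 kcal/mol: a gap of 0.2 kcal/mol, inside the margin.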